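`[CH:7]#[N+:2][O-:4].FC(F)(F)Oc1ccc([C:3]#[N:8])cc1>>FC(F)(F)Oc1ccc(-[c:3]2[o:4][n:2][cH:7][n:8]2)cc1`

`Br[C:7]#[N+:2][O-:4].FC(F)(F)Oc1ccc([C:3]#[N:8])cc1>>FC(F)(F)Oc1ccc(-[c:3]2[o:4][n:2][c:7](Br)[n:8]2)cc1`

The two reactions drawn here belong to one class: read from left to right, each is a 1,3-dipolar cycloaddition of a nitrile oxide to a cyano group.

Same in both: the aryl nitrile, a benzene ring with the cyano group on one carbon and a trifluoromethoxy group on the carbon para to it. C3 is the cyano carbon, N8 the cyano nitrogen, and N8-C3 is a triple bond as drawn. Same too: the chain C7, N2, O4 of the nitrile oxide, with a triple bond C7-N2, a single bond N2-O4, a formal plus charge on N2 and a formal minus charge on O4.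

Two bonds form, C7-N8 and O4-C3: the carbon end of the nitrile oxide joins the cyano nitrogen, and its oxygen end joins the cyano carbon. As drawn, none breaks. C7-N2 and N8-C3, the two triple bonds of the reactants, end up as bonds inside the new ring.

That ring, read round from C3, runs O4, N2, C7, N8 and back to C3: five atoms, one oxygen, two nitrogens, two carbons, with no formal charges left. The aryl group stays on C3.

Now the one change, the group on C7. The hydrogen member has hydrogen there and the bromo member has bromine, directly on an atom where a new bond forms. Each product keeps that group on C7 of the ring.

Both kinds of energy rest on the geometries computed at B3LYP-D3(BJ)/def2-SVP, and the harmonic frequencies are computed there too; both members' barriers are counted from the separated molecules; all barriers here come from one level, B3LYP-D3(BJ)/def2-SVP, in the gas phase; gaps of 1.0 kcal/mol or less are left uncalled; the free energies are for 298.15 K, each molecule taken as an ideal gas at 1 atm; at the saddle point the two molecules move as one: of two molecules' translation and rotation only one molecule's is left, and the free energy counts that loss where the electronic energy does not.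

In electronic energy the barrier is 11.8 kcal/mol for the hydrogen member and 8.5 kcal/mol for the bromo member; the bromo member's is the lower by 3.3 kcal/mol.

For the hydrogen member the barrier in free energy is 23.9 kcal/mol, for the bromo member it is 21.4 kcal/mol; the gap is 2.5 kcal/mol, and the lower barrier is the bromo member's.

From electronic energy to free energy the hydrogen member's barrier moves by +12.1 kcal/mol and the bromo member's by +12.9 kcal/mol; taken as the bromo member's barrier less the hydrogen member's, the gap is -3.3 kcal/mol in electronic energy and -2.5 kcal/mol in free energy, a move of 0.8 kcal/mol.

Taking the counted pairs of the class together, 60 pairs of 45 reactions, the sizes of the moves have these medians: 12.4 kcal/mol for a barrier, 0.7 kcal/mol for a gap; for eight of ten gaps the move is 1.2 kcal/mol or less; 44 of the pairs have a gap that is called in electronic energy: in free energy the order is kept in 36 of these, turned round in none and too close to call in 8; this pair is among those counted.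

Turning to a further pair of the class, the estimate of the gap in free energy is the gap in electronic energy, to within 1.2 kcal/mol in eight cases of ten; against a gap's 0.7 kcal/mol, a barrier's own median move is 12.4 kcal/mol: twice as much or more; how true the harmonic treatment is lies outside these numbers.

Worked on this pair: a move of 0.8 kcal/mol, within the 1.2 kcal/mol that eight of ten keep; the bromo member has the lower barrier in electronic energy and in free energy alike: the order holds.

How often such an estimate holds was counted on some computed cases of the class; for further cases it may hold less often.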